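In `CC(=O)/[CH:8]=[N+:1](\C)[CH2-:5].CO/[CH:4]=[CH:9]/C>>CO[C@@H:4]1[CH2:5][N:1](C)[C@@H:8](C(C)=O)[C@H:9]1C` two bonds have to be made, C8-C9 and C5-C4, and none is drawn as broken outright. The step drawn here, read from left to right, is a 1,3-dipolar cycloaddition of an azomethine ylide to an alkene. The ylide `[CH2-:5]/[N+:1](C)=[CH:8]/C(C)=O` has a chain of three atoms, C8, N1 and C5. N1, the middle atom, bears the formal positive charge and a methyl group, with a double bond to C8 and a single bond to C5. C5 is a methylene end with the formal negative charge. C8 bears one hydrogen and an acetyl group, joined through its carbonyl carbon. The alkene `C/[CH:9]=[CH:4]/OC` has a methoxy group on C4 and a methyl group on C9, each of these carbons also bearing one hydrogen, and the two groups are drawn trans across the double bond. C9-C4 drops to a single bond, and so does N1-C8. The product `CO[C@@H:4]1[CH2:5][N:1](C)[C@@H:8](C(C)=O)[C@H:9]1C` carries no formal charges, and its five-membered ring runs N1, C5, C4, C9, C8 and back to N1. C4, C8 and C9 are stereocentres there, each with its configuration drawn. The level is B3LYP-D3(BJ)/def2-SVP throughout, and the kind of energy is electronic; as its zero a barrier has the separated molecules; the structures are the gas-phase ones throughout, and a solvent model is laid on them in single-point calculations. For this step the calculation gives a barrier of 5.1 kcal/mol in the gas phase and of 6.5 kcal/mol in a conductor-like polarizable continuum model of toluene, a shift of +1.4 kcal/mol with the change of medium. Taking the 168 counted steps of the class together, the median of the shifts is +1.3 kcal/mol, and +0.9 kcal/mol to +1.9 kcal/mol is the span of eight in ten; this step, itself counted, lies within that span. If a further step of this class is in question, the estimate of the barrier in the conductor-like model of toluene is the value in the gas phase plus 1.3 kcal/mol, the margin being 0.6 kcal/mol, the farthest that the span runs from its median; the margin tells how well the one medium's barrier can stand in for the other's, nothing on the continuum model's accuracy. Worked through for this step, 5.1 kcal/mol plus 1.3 kcal/mol equals 6.4 kcal/mol, and the calculation in the conductor-like model of toluene has 6.5 kcal/mol; the gap, 0.1 kcal/mol, lies inside the margin; without the 1.3 kcal/mol of the rule the gap is 1.4 kcal/mol.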